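I start at the reactant end of the path. The reaction as drawn is `C[O:6][CH2:9][C@H:5](N)[CH:3](C)C>>C[O:6][C@H:5](N)[CH2:9][CH:3](C)C`. I read the left side atom by atom. A methyl group stands on O6. O6 is bonded to C9, a methylene carbon. C9 is bonded to C5. C5 carries the amino group, one hydrogen and C3. C3 carries two methyl groups, so it is the branching carbon of an isopropyl group. Now the right side. O6 still carries its methyl group, but its carbon is now C5. C5 keeps the amino group and its hydrogen. C9 is still a methylene carbon, and it now holds C3. So the methoxy group and the isopropyl group have swapped places on the pair C5 and C9. O6 leaves C9 for C5, and C3 leaves C5 for C9. On the left the chain runs C9, C5, C3. On the right it runs C5, C9, C3.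

I commit to the bookkeeping. Two bonds break: C5-C3 and C9-O6. Two bonds form: C3-C9 and C5-O6. No hydrogen moves anywhere. At the transition state the reacting atoms form a ring of four atoms. That settles the structures. Next I need a yardstick for the bonds and the energies. By bond order is meant the Wiberg bond order in the IAO basis. Barriers are counted from the minimum at the reactant end of the path; unless something else is named they are given in electronic energy, in the gas phase, at B3LYP-D3(BJ)/def2-SVP.

I watch C5-C3 and C9-O6 now, the two bonds that must break. 2% into the stretch of the path in which the bonds change, the electronic energy at B3LYP-D3(BJ)/def2-SVP in the gas phase stands at 29.8 kcal/mol above the minimum at the reactant end of the path; C3-C9 is 2.47 Å long (bond order 0.02), C5-O6 is 2.50 Å long (0.03), C5-C3 is 1.90 Å long (0.80), C9-O6 is 1.43 Å long (0.94).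

Where does the transition state lie? The transition state lies at 40% of the stretch of the path in which the bonds change. How high is the barrier? The climb comes out as an 86.2 kcal/mol barrier in electronic energy above the minimum at the reactant end of the path at B3LYP-D3(BJ)/def2-SVP in the gas phase. Beside it stands a 91.5 kcal/mol barrier in electronic energy above the minimum at the reactant end of the path at ωB97M-V/def2-TZVP//B3LYP-D3(BJ)/def2-SVP in the gas phase.

Which of the two new bonds has come further at that saddle point? At the transition state, C3-C9 is further along than C5-O6. And the two bonds that break? C5-C3 and C9-O6 are about equally far along at the transition state. How far have all four come? The four forming and breaking bonds have made 49% of their change in bond order at the transition state, on average: by that measure (under 40% early, over 60% late) it is central; where it lies on the way, in per cent of the stretch, is another measure.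

Do the four bonds change together or one after the other? Along the path C9-O6 changes before C5-O6. I check C3-C9 as well: along the path C5-O6 lags behind C3-C9. The same check for C5-C3: along the path C5-O6 lags behind C5-C3. Along the path the bonds change in one stage.

Now I turn to C5-O6 and C3-C9, the two new bonds. 98% into the stretch of the path in which the bonds change, the electronic energy at B3LYP-D3(BJ)/def2-SVP in the gas phase stands at 11.6 kcal/mol above the minimum at the reactant end of the path; C3-C9 is 1.54 Å long (bond order 0.99), C5-O6 is 1.75 Å long (0.71), C5-C3 is 2.66 Å long (0.00), C9-O6 is 2.41 Å long (0.01). At 98% of that stretch the path is not yet at its end: the energy there lies 17.6 kcal/mol above the minimum at the product end of the path. The calculation gives a reaction energy in electronic energy between the minima at the two ends of the path at B3LYP-D3(BJ)/def2-SVP in the gas phase that comes to -6.0 kcal/mol.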